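`N#C[C:6]([CH:8]=[CH2:4])=[CH2:1].CN(C)C(=O)[CH:9]=[CH2:3]`

Look at the ring of six atoms in which everything happens: C1, C6, C8 and C4 from one molecule, C3 and C9 from the other. The four-carbon partner is `[CH2:4]=[CH:8][C:6](=[CH2:1])C#N`, with its cyano group on C6. The two-carbon partner is `[CH2:3]=[CH:9]C(=O)N(C)C`, with the dimethylamide group attached at C9. Write the whole step out and you have `N#C[C:6]([CH:8]=[CH2:4])=[CH2:1].CN(C)C(=O)[CH:9]=[CH2:3]>>CN(C)C(=O)[C@@H:9]1[CH2:1][C:6](C#N)=[CH:8][CH2:4][CH2:3]1`.

What must change? Two new bonds close the ring: C4-C3 forms and C1-C9 forms. Inside the four-carbon unit, C4-C8 drops to a single bond and C6-C1 drops to a single bond, while C8-C6 rises to a double bond. In the other partner, C3-C9 drops to a single bond. The transition state has the endo shape, with the four-carbon unit s-cis.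

Now you ask: how high is the barrier? Before any value can be quoted, a convention is needed, and here it is: unless something else is named, an energy here is an electronic energy at ωB97M-V/def2-TZVP on geometries from B3LYP-D3(BJ)/def2-SVP in the gas phase, and a barrier is counted from the separated molecules. For this saddle point the calculation gives a barrier of 14.7 kcal/mol in electronic energy above the separated molecules at ωB97M-V/def2-TZVP//B3LYP-D3(BJ)/def2-SVP in the gas phase.

Is that the only way to quote it? Think about where the count starts. What do you get when the two molecules have already met? For that case the calculation gives a barrier of 19.4 kcal/mol in electronic energy above the complex of the two partners at ωB97M-V/def2-TZVP//B3LYP-D3(BJ)/def2-SVP in the gas phase.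

How far apart do the two starting points lie? The calculation finds that counted from the complex of the two partners the barrier in electronic energy at B3LYP-D3(BJ)/def2-SVP in the gas phase is 6.4 kcal/mol higher than counted from the separated molecules. The depth of the complex is no sharp number here: in a double-zeta basis close partners borrow each other's basis functions, and that lowers both the complex and the transition state by a few kcal/mol against the separated molecules.

Next, keep the geometry fixed and change only the method. What does each one give? Set side by side, on this one geometry the barrier in electronic energy above the separated molecules in the gas phase comes to 7.6 kcal/mol at B3LYP-D3(BJ)/def2-SVP, 10.9 kcal/mol at M06-2X/def2-SVP, 6.1 kcal/mol at PBE0-D3(BJ)/def2-SVP and 14.7 kcal/mol at ωB97M-V/def2-TZVP. How do these values look when you state them as shifts? The calculation finds that going from B3LYP-D3(BJ)/def2-SVP to M06-2X/def2-SVP//B3LYP-D3(BJ)/def2-SVP, in electronic energy in the gas phase, raises the barrier by 3.3 kcal/mol. It also finds that going from B3LYP-D3(BJ)/def2-SVP to PBE0-D3(BJ)/def2-SVP//B3LYP-D3(BJ)/def2-SVP, in electronic energy in the gas phase, lowers the barrier by 1.4 kcal/mol.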